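Student: When I change the level of theory, what happens to the barrier for this pair of ketenes?

Tutor: Begin with the drawing: `O=[C:8]=[CH2:9].CSC=[C:6]=[O:3]>>CS/C=[C:6]1/[CH2:9][C:8](=O)[O:3]1`. On the left, C8 is the central carbon of one ketene, double-bonded to its oxygen and to C9, a methylene end. In the other molecule, C6 is the central carbon, double-bonded to O3 and to a carbon that carries a methylthio group and one hydrogen. On the right, C9 is bonded to C6 and C8 is bonded to O3, and the product has a four-membered ring. The methylthio group now sits on a carbon double-bonded to that ring. So C9-C6 and C8-O3 are the two new bonds, while C9-C8 drops to a single bond and C6-O3 drops to a single bond.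

As drawn, from left to right, this step is a [2+2] cycloaddition of two ketenes to a 4-alkylidene beta-lactone (the diketene type).

How high is the saddle point on the way from left to right, and how far does that number differ from level to level? What reaction energy belongs to each level?

The saddle point and the minima on both sides were optimised at B3LYP-D3(BJ)/def2-SVP, and every other level is a single point on those structures. Start with the level of the optimisation. What follows is electronic energy at B3LYP-D3(BJ)/def2-SVP in the gas phase wherever nothing else is named, with each barrier counted from the separated molecules. For this step the calculation gives an 18.7 kcal/mol barrier in electronic energy above the separated molecules at B3LYP-D3(BJ)/def2-SVP in the gas phase. Across the whole step there is a -27.1 kcal/mol reaction energy in electronic energy between the separate, relaxed molecules of the two sides at B3LYP-D3(BJ)/def2-SVP in the gas phase.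

Now take B3LYP/def2-SVP, the single point with the dispersion term left out. Its barrier comes out as a 23.4 kcal/mol barrier in electronic energy above the separated molecules at B3LYP/def2-SVP//B3LYP-D3(BJ)/def2-SVP in the gas phase. Its reaction energy stands as a -23.4 kcal/mol reaction energy in electronic energy between the separate, relaxed molecules of the two sides at B3LYP/def2-SVP//B3LYP-D3(BJ)/def2-SVP in the gas phase. At B3LYP-D3(BJ)/def2-SVP, in electronic energy, the D3(BJ) dispersion term lowers the barrier, counted from the separated molecules, by 4.7 kcal/mol.

One further single point remains, on the same structures. It yields a 20.5 kcal/mol barrier in electronic energy above the separated molecules at M06-2X/6-31G(d)//B3LYP-D3(BJ)/def2-SVP in the gas phase. For the two sides it yields a -32.2 kcal/mol reaction energy in electronic energy between the separate, relaxed molecules of the two sides at M06-2X/6-31G(d)//B3LYP-D3(BJ)/def2-SVP in the gas phase. Going from B3LYP-D3(BJ)/def2-SVP to M06-2X/6-31G(d)//B3LYP-D3(BJ)/def2-SVP, in electronic energy in the gas phase, raises the barrier, counted from the separated molecules, by 1.8 kcal/mol.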